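Here is the problem as it is set. We are given the step `[OH:8][CH2:4][CH2:7][NH:11][CH:1]=[O:9]>>[H]/[N:11]=[CH:1]/[OH:9].[CH3:7][CH:4]=[O:8]`. How high is the barrier above the reactant, and which of the two forming bonds, O9-H8 or C7-H4, has come further at the transition state? The convention for the answer comes next.

Bond orders (Wiberg, IAO basis) and IAO charges are ours, at B3LYP-D3(BJ)/def2-SVP on the geometries of the data set of Grambow, Pattanaik and Green, as is any energy named at that level. The saddle point and the energies at B97-D3/def2-mSVP are that set's own: electronic energies in the gas phase, each side as the set optimised it, the molecules of a side together as one complex. The set checked that the motion of the imaginary mode fits the bonds that change, and it reports no path followed down from the saddle point.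

We read the structures before anything else. The reactant `[O:9]=[CH:1][NH:11][CH2:7][CH2:4][OH:8]` carries a hydroxyl group on C4 and a formamide nitrogen on the neighbouring carbon C7. On the product side we have `[CH3:7][CH:4]=[O:8]` and `[H]/[N:11]=[CH:1]/[OH:9]`. So H8 is on O8 in the reactant and on O9 in the product, while H4 is on C4 in the reactant and on C7 in the product. O9-H8 and C7-H4 form. O8-H8, C4-H4 and C7-N11 break. The reacting atoms close a ring of eight.

What would we guess from the drawing alone? The forecaster reasoned that the ring carrying the proton should cost little. It thought the expense should lie in the shift of H4 between two saturated neighbouring carbons, which would have to coincide with cleavage of a strong bond to nitrogen. The forecaster pictured H4 bridging the two carbons about evenly, and it expected C7-N11 to be stretched but not yet gone.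

Now the saddle point itself. For the migrating hydrogen the calculation gives a C7-H4 distance of 1.46 Å at the transition state and a C4-H4 distance of 1.37 Å. On the new bond to carbon: the forecast of 1.35 Å for C7-H4 was 0.11 Å too short, which counts as a hit. For the bond to nitrogen the calculation gives a C7-N11 distance of 2.12 Å, beside a C7-N11 distance of 1.47 Å in the reactant. On that stretch: the blind forecast of 2.00 Å for C7-N11 at the transition state was 0.12 Å too short, which counts as a hit.

Next the proton, where the calculation gives an O9-H8 distance of 1.14 Å and an O8-H8 distance of 1.30 Å. On how far each forming bond has come: O9-H8 has made 64% of its change in bond order, and C7-H4 has made 41% of its change in bond order. At the transition state, O9-H8 is further along than C7-H4.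

That leaves the energies. The calculation gives a 60.0 kcal/mol barrier above the reactant. On the height: the blind forecast of 62.0 kcal/mol for the barrier was 2.0 kcal/mol too high, which counts as a hit. For the balance of the two sides it gives an 8.7 kcal/mol reaction energy. The way back has a 51.3 kcal/mol reverse barrier above the products' complex.

In short: a barrier of 60.0 kcal/mol above the reactant at B97-D3/def2-mSVP; O9-H8 further along than C7-H4 at the transition state.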